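The case turns on one group. The nitrone `C[C:6]1=[N+:1]([O-:5])CCC1` is common to both reactions: a ring of five atoms that holds N1 and C6, with a methyl group on C6 and the oxygen O5 on N1. As drawn, C6 and N1 are joined by a double bond, N1 carries a formal positive charge and O5 a formal negative one. The alkyne partner is `C[C:4]#[C:7]CC` in the ethyl member and `C[C:4]#[C:7]SC` in the methylthio member. In each alkyne C4 bears a methyl group and C7 bears the varied group. The reaction of the ethyl member, as drawn, is `C[C:6]1=[N+:1]([O-:5])CCC1.CC[C:7]#[C:4]C>>CC[C:7]1=[C:4](C)[C@@:6]2(C)CCC[N:1]2[O:5]1`. Two bonds form, C6-C4 and O5-C7, and the product holds a new ring of five atoms: C6, C4, C7, O5 and N1. The methylthio member forms the same two bonds and ends at `CS[C:7]1=[C:4](C)[C@:6]2(C)CCC[N:1]2[O:5]1`. The varied group stands directly on C7, an atom that gains a bond, and the methyl group on C4 is common to both members.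

From the structures alone one would expect the ethyl alkyne to act as an ordinary, nearly apolar dialkylacetylene. The forecaster reasoned that the sulfur lone pair would donate into the triple bond and push electron density toward C4. That would leave C7 as the electron-poor end of the alkyne. The forecaster argued that this polarization would suit the pairing drawn here, with C4 reaching toward the electrophilic C6 and O5 closing onto C7. Sulfur should also stabilise positive charge at C7 and lower the energy of a charge-separated transition state. The forecaster concluded that the methylthio alkyne would have the lower barrier, and it guessed a size for the gap.

The level here is ωB97M-V/def2-TZVP//B3LYP-D3(BJ)/def2-SVP in the gas phase and the kind of energy electronic energy, save where another is named; a barrier is measured from the separated molecules. On the direction of the effect, the blind forecast that the methylthio member would have the lower barrier holds: the barrier in electronic energy above the separated molecules at ωB97M-V/def2-TZVP//B3LYP-D3(BJ)/def2-SVP in the gas phase for the ethyl member, 16.3 kcal/mol, is higher than that for the methylthio member, 14.9 kcal/mol. The blind forecast of 2.5 kcal/mol for the gap by which the methylthio member would lie below the other, both barriers taken in electronic energy above the separated molecules at ωB97M-V/def2-TZVP//B3LYP-D3(BJ)/def2-SVP in the gas phase, came out 1.1 kcal/mol too large, which counts as a hit. Across the change at C7, the barrier in electronic energy above the separated molecules at ωB97M-V/def2-TZVP//B3LYP-D3(BJ)/def2-SVP in the gas phase of the methylthio member lies 1.4 kcal/mol below that of the ethyl member.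

The next question is what the transition states look like with the two groups in place. By bond order is meant the Wiberg bond order in the IAO basis, at B3LYP-D3(BJ)/def2-SVP. The transition state is early in both members. How far has each bond come in the two members? O5-C7 is the one to ask about, on the atom that carries the varied group, and then C6-C4. The two members are about the same in the mean share of their change in bond order that the two forming bonds have made, the share of its change in bond order that C6-C4 has made and the share of its change in bond order that O5-C7 has made, all at the transition state. How evenly the two forming bonds change is a separate question, and the synchronicity measures it: the synchronicity at the transition state of the methylthio member, 0.88, is smaller than that at the transition state of the ethyl member, 0.96. The step ends in the new ring, and here the reaction energy in electronic energy between the separate, relaxed molecules of the two sides at ωB97M-V/def2-TZVP//B3LYP-D3(BJ)/def2-SVP in the gas phase for the ethyl member, -46.5 kcal/mol, and that for the methylthio member, -46.4 kcal/mol, are about the same. A second pair of barriers closes the comparison: the barrier in electronic energy above the separated molecules at B3LYP-D3(BJ)/def2-SVP in the gas phase for the methylthio member, 9.4 kcal/mol, is lower than that for the ethyl member, 11.8 kcal/mol.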